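`CO[CH:4]=[C:8]=O.C1C[CH:6]=[CH:1]O1`

A methoxy group and one hydrogen sit on C4, and a ring oxygen and one hydrogen sit on C1, in the reaction `CO[CH:4]=[C:8]=O.C1C[CH:6]=[CH:1]O1>>CO[C@H:4]1[C:8](=O)[C@@H:6]2CCO[C@H:1]12`. The step drawn here, read from left to right, is a [2+2] cycloaddition of a ketene with an alkene to a cyclobutanone.

The ketene is `CO[CH:4]=[C:8]=O`. Its two cumulated double bonds share C8: one is C4-C8, the other joins C8 to the carbonyl oxygen. C8 bears no hydrogen. The oxygen of the methoxy group is joined to C4 by a single bond and carries a methyl group.

The alkene is `C1C[CH:6]=[CH:1]O1`, a five-membered ring of one oxygen and four carbons. C1 and C6 are its two alkene carbons, and each bears one hydrogen. C1 is bonded directly to the ring oxygen. C6 is bonded to a methylene group, and a second methylene group links that one to the ring oxygen. C6-C1 is the one multiple bond of this ring.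

Two bonds form in the step as drawn. C4-C1 joins the methoxy-bearing carbon of the ketene to the oxygen-bearing carbon of the alkene. C8-C6 joins the carbonyl carbon of the ketene to the alkene carbon that bears the methylene group. C4-C8 drops to a single bond, and C6-C1 drops to a single bond. No bond breaks as drawn, and the carbon-oxygen double bond at C8 remains a double bond.

The product is `CO[C@H:4]1[C:8](=O)[C@@H:6]2CCO[C@H:1]12`. Its new four-membered ring consists of C4, C8, C6 and C1 and is fused to the five-membered ring along C6-C1. C8 is now a ketone carbon within that new ring, while C4, C6 and C1 are stereocentres as drawn, each with one hydrogen.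

Both barriers count from the separated molecules, at B3LYP-D3(BJ)/def2-SVP, with geometries and harmonic frequencies of that level, as ideal gases at 298.15 K and 1 atm each; in this class two molecules meet at the saddle point. From electronic to Gibbs free energy a barrier adds three changes: zero-point energy, thermal enthalpy, and entropy times minus the temperature. The barrier goes from 2.3 kcal/mol in electronic energy to 16.6 kcal/mol in free energy: by +14.3 kcal/mol. By itself the entropy term is +13.1 kcal/mol: two molecules that moved freely are one unit at the saddle point, and that motion is now vibration. Over 86 counted reactions of the class: a median of +14.1 kcal/mol, +12.9 kcal/mol to +14.9 kcal/mol for four in five; here it lies inside that range. For a further reaction of the class: its electronic barrier plus 14.1 kcal/mol, margin 1.2 kcal/mol: enough in at least four of five counted reactions. Here: 2.3 kcal/mol plus 14.1 kcal/mol makes 16.4 kcal/mol, against 16.6 kcal/mol computed: 0.2 kcal/mol apart, inside the margin.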